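The question is which atoms change their partners in the step `[CH:6]#[CH:1].CC(C)C[S:9][OH:2]>>CC(C)C[S@@:9]([CH:1]=[CH2:6])=[O:2]`.

On the left, C1 and C6 of the alkyne `C#C` each carry one hydrogen and are joined by a triple bond. In the sulfenic acid `CC(C)C[S:9][OH:2]`, S9 is bonded to O2 and to the methylene carbon of an isobutyl chain, and O2 bears H2.

As drawn, from left to right, this step is a syn addition of a sulfenic acid to an alkyne over five centres, giving the vinyl sulfoxide.

The product `[CH2:6]=[CH:1][S@@:9](=[O:2])CC(C)C` is a sulfoxide in which S9 carries O2, the isobutyl chain and a vinyl group. New on this side are C1-S9 and C6-H2, and O2-H2 is gone: H2 passes from O2 to C6. The C6-C1 bond, triple in the alkyne, is drawn double here. C1 holds S9 and one hydrogen, while C6 holds two hydrogens, the former H2 among them. The sulfur-oxygen bond, single in the acid, is drawn double in the sulfoxide.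

One set of geometries, optimised at B3LYP-D3(BJ)/def2-SVP, serves both levels; each reaction energy is taken between the separate, relaxed molecules of the two sides; electronic energies in the gas phase are used throughout. This step's reaction energy is -28.0 kcal/mol at B3LYP-D3(BJ)/def2-SVP and -34.7 kcal/mol at B3LYP-D3(BJ)/def2-TZVP: the reaction energy shifts by -6.7 kcal/mol. For this class (339 counted steps), the median shift is -6.0 kcal/mol, with eight of ten between -6.6 kcal/mol and -4.5 kcal/mol; among those counted, this step lies under that span. For a further step of this class, its reaction energy at B3LYP-D3(BJ)/def2-SVP less 6.0 kcal/mol stands for the one at B3LYP-D3(BJ)/def2-TZVP, usually to within 1.5 kcal/mol, as far as that span reaches from the median; that margin is on the change of level alone. Worked on this step, -28.0 kcal/mol less 6.0 kcal/mol makes -34.0 kcal/mol, against -34.7 kcal/mol at B3LYP-D3(BJ)/def2-TZVP; the difference, 0.7 kcal/mol, is inside the margin; the rule aside, 6.7 kcal/mol separates the value at B3LYP-D3(BJ)/def2-SVP from the value at B3LYP-D3(BJ)/def2-TZVP; since the margin is the span's longer side, a step beyond the end nearer the median can still lie inside it.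

How often such an estimate holds was counted on some computed cases of the class; for further cases it may hold less often.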